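Let us start with what is drawn. The ketone `CC1(N)C[C:4](C)(N)[C:2]1=O` is a four-membered ring. Its carbonyl carbon is C2, and next to it in the ring sits C4, a carbon that carries a methyl group and an amino group. The ring carbon on the other side of C2 bears the same pair of groups, and a methylene closes the ring. The partner is water, `[OH2:9]`, with O9 and H9 as the atoms that matter. The product is the open-chain amino acid `CC(N)(C[CH:4](C)N)[C:2](=O)[OH:9]`.

Reading reactant against product, four bonds change. C2-O9 forms and C4-H9 forms. O9-H9 breaks and C4-C2 breaks. The reacting atoms C2, O9, H9 and C4 make a ring of four atoms at the transition state.

What would one expect from this alone? The forecaster reasoned that a hydrogen bridging from oxygen to a departing carbon in such a small array should be costly. It reasoned that opening the small ring should give some of that cost back. The forecaster argued that negative charge would build on C4 as the ring bond stretches, and that a carbon with a methyl and an amino group would be a poor host for it. With no catalyst to shuttle the hydrogen, the barrier was expected to be high. On the sequence, the forecaster pictured oxygen attack on C2 coming first, with the hydrogen expected to reach C4 only in the final stretch. The forecaster concluded that the transition state would be late and that the path would run in two stages through one saddle.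

Now we walk the path. Two conventions before any number: what follows is electronic energy at B3LYP-D3(BJ)/def2-SVP in the gas phase wherever nothing else is named, with each barrier counted from the complex of the two partners. Also, the charges are IAO charges and the bond orders are of Wiberg's kind, in the IAO basis.

We look at the four-atom array near the start of the stretch, asking where water stands relative to C2 and C4: at 2% of the stretch of the path in which the bonds change the electronic energy at B3LYP-D3(BJ)/def2-SVP in the gas phase is 18.2 kcal/mol above the complex of the two partners, with C4-H9 at 2.62 Å (bond order 0.00), C2-O9 at 2.12 Å (0.17), O9-H9 at 0.97 Å (0.87), C4-C2 at 1.64 Å (0.85).

The next thing to watch is the ring bond and the hydrogen on O9, so we move on toward the middle. There, at 51% of that stretch the energy is 54.0 kcal/mol, with C4-H9 at 1.76 Å (bond order 0.12), C2-O9 at 1.77 Å (0.44), O9-H9 at 1.04 Å (0.64), C4-C2 at 2.03 Å (0.49).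

Where does the top lie? For the saddle point, the transition state comes at 56% of the stretch of the path in which the bonds change. On its position: the blind forecast that the transition state would be late does not hold: judged by how far the bond changes have come, the transition state is central.

Do the bonds move one after another? For the water oxygen's two bonds the calculation has an answer: along the path O9-H9 and C2-O9 change together. Turning to the sequence of oxygen attack and hydrogen delivery, the blind forecast that C2-O9 would change before C4-H9 along the path has the numbers leaning its way: they put C2-O9 ahead, though not by enough on every measure for a firm call. The forecast that the path would run in two stages does not hold: the path has a single stage.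

That leaves the height of the climb. The path's own level yields a barrier in electronic energy above the complex of the two partners at B3LYP-D3(BJ)/def2-SVP in the gas phase that comes to 58.0 kcal/mol. A single-point refinement on the same geometries gives a barrier in electronic energy above the complex of the two partners at ωB97M-V/def2-TZVP//B3LYP-D3(BJ)/def2-SVP in the gas phase that comes to 62.0 kcal/mol. As for the height, the blind forecast of 48.0 kcal/mol for the barrier in electronic energy above the complex of the two partners at B3LYP-D3(BJ)/def2-SVP in the gas phase was 10.0 kcal/mol too low.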